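Notes to self, one-group comparison. Reading the drawn structures: in `C[C:2](=O)[OH:8].O[N:3]=[CH2:6]>>C[C:2](=O)[CH2:6][N:3](O)[OH:8]` acetic acid `CC(=O)O` meets `[CH2:6]=[N:3]O`, where N3 carries a hydroxy group and is double-bonded to the methylene carbon C6. In the other member, `C[C:2](=O)[OH:8].N[N:3]=[CH2:6]>>C[C:2](=O)[CH2:6][N:3](N)[OH:8]`, the partner is `[CH2:6]=[N:3]N` and N3 carries an amino group. Everything else is identical. The varied group sits directly on N3, an atom that picks up a new bond, and one atom away from C6.

What has to happen, as drawn: C2-C6 forms, O8-N3 forms, C2-O8 breaks, and C6-N3 drops to a single bond. The reacting atoms C2, C6, N3 and O8 make a ring of four atoms at the transition state. The acid's hydroxyl group ends up on N3 and the acetyl carbon on C6.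

Open questions. How high is each barrier? Does the group on N3 show up in O8-N3, the bond made at that very atom, or in C2-C6 next door? How evenly do the bonds change, and where does each step end?

Energy convention for these notes: barriers are counted from the complex of the two partners; unless something else is named they are given in electronic energy, in the gas phase, at ωB97M-V/def2-TZVP//B3LYP-D3(BJ)/def2-SVP. For the barrier, the calculation finds that going from the amino member to the hydroxy member raises the barrier in electronic energy above the complex of the two partners at ωB97M-V/def2-TZVP//B3LYP-D3(BJ)/def2-SVP in the gas phase by 14.6 kcal/mol, from 72.7 kcal/mol to 87.3 kcal/mol.

Now the transition states, bond by bond. Convention again: bond orders are Wiberg bond orders in the IAO basis, at B3LYP-D3(BJ)/def2-SVP. Starting at the substituted nitrogen with O8-N3, and taking C2-O8 along with it, the two members are about the same in the mean share of their change in bond order that the three forming and breaking bonds have made, the share of its change in bond order that O8-N3 has made and the share of its change in bond order that C2-O8 has made, all at the transition state. Within each member, at the transition state of the hydroxy member, O8-N3 is less advanced than C2-C6, and C2-C6 is further along than C2-O8 at the transition state of the hydroxy member. Turning to the amino member, at the transition state of the amino member, O8-N3 is less advanced than C2-C6, and at the transition state of the amino member, C2-C6 is further along than C2-O8.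

Next C2-C6 itself, set side by side for the two members: the share of its change in bond order that C2-C6 has made at the transition state of the amino member, 82%, is larger than that at the transition state of the hydroxy member, 72%. On how evenly the bonds change, the synchronicity at the transition state of the hydroxy member, 0.83, is larger than that at the transition state of the amino member, 0.77. As for position along the path, the transition state is central in both members.

Where does each step end? In the computed energies, the reaction energy in electronic energy between the minima at the two ends of the path at ωB97M-V/def2-TZVP//B3LYP-D3(BJ)/def2-SVP in the gas phase for the amino member, 36.5 kcal/mol, is lower than that for the hydroxy member, 39.9 kcal/mol.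

Final check at the geometry's own level. The hydroxy member has a barrier of 82.8 kcal/mol in electronic energy above the complex of the two partners at B3LYP-D3(BJ)/def2-SVP in the gas phase for the hydroxy member. The amino member has a barrier of 69.8 kcal/mol in electronic energy above the complex of the two partners at B3LYP-D3(BJ)/def2-SVP in the gas phase for the amino member.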